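Ring first, the one in `CN(C)C(=O)[CH:8]=[N+:9]=[N-:5].COC(OC)[C:1]#[CH:6]>>COC(OC)[C:1]1=[CH:6][C@H:8](C(=O)N(C)C)[N:9]=[N:5]1`: at the saddle point the reacting atoms form a ring of five atoms, C8, N9, N5, C1 and C6.

Reading the left side of the drawing: C8 bears a hydrogen and the dimethylamide group, N9 in the middle carries the formal positive charge, and N5 at the end carries the negative one. In the other molecule, C1 and C6 are the alkyne carbons; C1 is joined to the carbon with the two methoxy groups, and C6 bears a hydrogen. Two bonds form: C8-C6 and N5-C1. C8-N9 drops to a single bond. C6-C1 is drawn triple on the left and double on the right. The step drawn here, read from left to right, is a 1,3-dipolar cycloaddition of a diazo compound to an alkyne. The transition state is s-trans: the oxygen of the non-reacting carbonyl group on C8 lies on the side of its bond to C8 away from the double bond C8-N9.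

The saddle point and the minima on both sides were optimised at B3LYP-D3(BJ)/def2-SVP in the gas phase. Every other level here is a single point on those geometries. Open for me: what does each other level do to the barrier of this one saddle point? How high does that barrier stand at each level? And how large is the reaction energy, level by level?

Convention for these notes: unless something else is named, an energy here is an electronic energy at B3LYP-D3(BJ)/def2-SVP in the gas phase and a barrier is counted from the separated molecules.

Start with the level that keeps the basis set of the geometry's own level: set against B3LYP-D3(BJ)/def2-SVP, B3LYP/def2-SVP//B3LYP-D3(BJ)/def2-SVP raises the barrier, counted from the separated molecules, by 8.6 kcal/mol; both barriers are in electronic energy in the gas phase. Now the basis set changes while the functional stays. With the first of the other basis sets, set against B3LYP-D3(BJ)/def2-SVP, B3LYP-D3(BJ)/6-31G(d)//B3LYP-D3(BJ)/def2-SVP lowers the barrier, counted from the separated molecules, by 1.6 kcal/mol; both barriers are in electronic energy in the gas phase. With the second, set against B3LYP-D3(BJ)/def2-SVP, B3LYP-D3(BJ)/def2-TZVP//B3LYP-D3(BJ)/def2-SVP raises the barrier, counted from the separated molecules, by 4.0 kcal/mol; both barriers are in electronic energy in the gas phase. The last two levels carry another functional, each with its own basis set. For the first of them, set against B3LYP-D3(BJ)/def2-SVP, M06-2X/6-311+G(d,p)//B3LYP-D3(BJ)/def2-SVP raises the barrier, counted from the separated molecules, by 5.3 kcal/mol; both barriers are in electronic energy in the gas phase. For the second, set against B3LYP-D3(BJ)/def2-SVP, M06-2X/def2-TZVP//B3LYP-D3(BJ)/def2-SVP raises the barrier, counted from the separated molecules, by 7.5 kcal/mol; both barriers are in electronic energy in the gas phase.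

That was the shifts. Now the heights themselves, in the same order of levels. Level after level on the same structures (the saddle point and the minima on both sides, from B3LYP-D3(BJ)/def2-SVP), the barrier in electronic energy above the separated molecules in the gas phase reads 12.7 kcal/mol at B3LYP-D3(BJ)/def2-SVP, 21.3 kcal/mol at B3LYP/def2-SVP, 11.1 kcal/mol at B3LYP-D3(BJ)/6-31G(d), 16.7 kcal/mol at B3LYP-D3(BJ)/def2-TZVP, 18.0 kcal/mol at M06-2X/6-311+G(d,p) and 20.2 kcal/mol at M06-2X/def2-TZVP.

Now the two ends of the path, one level at a time, starting from the geometry's own level. Here the calculation has a reaction energy that comes to -51.5 kcal/mol in electronic energy between the separate, relaxed molecules of the two sides at B3LYP-D3(BJ)/def2-SVP in the gas phase. The level with the same basis set brings a reaction energy that comes to -45.3 kcal/mol in electronic energy between the separate, relaxed molecules of the two sides at B3LYP/def2-SVP//B3LYP-D3(BJ)/def2-SVP in the gas phase. Next in line stands a reaction energy that comes to -54.0 kcal/mol in electronic energy between the separate, relaxed molecules of the two sides at B3LYP-D3(BJ)/6-31G(d)//B3LYP-D3(BJ)/def2-SVP in the gas phase. Then comes a reaction energy that comes to -44.4 kcal/mol in electronic energy between the separate, relaxed molecules of the two sides at B3LYP-D3(BJ)/def2-TZVP//B3LYP-D3(BJ)/def2-SVP in the gas phase. The other functional opens with a reaction energy that comes to -49.1 kcal/mol in electronic energy between the separate, relaxed molecules of the two sides at M06-2X/6-311+G(d,p)//B3LYP-D3(BJ)/def2-SVP in the gas phase. Its second basis set brings a reaction energy that comes to -46.4 kcal/mol in electronic energy between the separate, relaxed molecules of the two sides at M06-2X/def2-TZVP//B3LYP-D3(BJ)/def2-SVP in the gas phase.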